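`C[N+:3](C)([CH2:7][CH3:2])[CH-:9][c:8]1cccc(Cl)c1`

The question is which bonds are made and broken when this ammonium ylide splits into two molecules, and how the step stands in its class. N3 carries two methyl groups, the ylide carbon C9 and an ethyl group. In that ethyl group, C7 is the methylene carbon bonded to N3, and C2 is the end carbon that bears H2. C9 bears one hydrogen and, through C8, a phenyl ring with a chlorine meta to C8. The reaction as drawn is `C[N+:3](C)([CH2:7][CH3:2])[CH-:9][c:8]1cccc(Cl)c1>>[CH2:2]=[CH2:7].C[N:3](C)[CH2:9][c:8]1cccc(Cl)c1`. As drawn, from left to right, this step is an alpha',beta elimination of a free ammonium ylide over five centres, the ylide carbon taking the beta hydrogen, giving an alkene and a tertiary amine. The reactant `[CH3:2][CH2:7][N+:3](C)(C)[CH-:9][c:8]1cccc(Cl)c1` is one molecule with a formal positive charge on N3 and a formal negative charge on the adjacent C9. The product side holds two neutral molecules. One is ethene, `[CH2:2]=[CH2:7]`, built on C2 and C7. The other is `C[N:3](C)[CH2:9][c:8]1cccc(Cl)c1`, with C9 as a methylene carbon between N3 and the ring. N3 has four carbon neighbours on the reactant side and three on the product side. H2 passes from C2 to C9: H2-C9 is the new bond, and H2-C2 is lost. C7-N3 breaks. C2-C7 rises to a double bond. The two levels differ in how the energy is computed, not in the structures: the geometries are those of B3LYP-D3(BJ)/def2-SVP; the comparison is of electronic energies in the gas phase; reaction energies are differences between the separate, relaxed molecules of the two sides. From B3LYP-D3(BJ)/def2-SVP to B3LYP-D3(BJ)/def2-TZVP this step's reaction energy goes from -25.0 kcal/mol to -27.6 kcal/mol; that is a shift of -2.6 kcal/mol. Over 35 counted steps of this class, the shift has a median of -2.2 kcal/mol, eight of ten from -3.3 kcal/mol to -1.0 kcal/mol; this step is among those counted and lies inside that span. As to a further step of the class, the estimate of the reaction energy at B3LYP-D3(BJ)/def2-TZVP is the value at B3LYP-D3(BJ)/def2-SVP less 2.2 kcal/mol; 1.2 kcal/mol is the margin, as far as that span reaches from the median; the margin is on the shift between the two levels alone, not on how accurate either level is; a margin of more than half the median (1.2 kcal/mol on 2.2 kcal/mol) leaves the sign of the shift settled in eight cases of ten and its size open between -3.3 kcal/mol and -1.0 kcal/mol: what carries over is which way, not how far. For this step the rule yields -25.0 kcal/mol less 2.2 kcal/mol, that is -27.2 kcal/mol; the calculation at B3LYP-D3(BJ)/def2-TZVP has -27.6 kcal/mol, a gap of 0.4 kcal/mol, inside the margin; the rule aside, 2.6 kcal/mol separates the value at B3LYP-D3(BJ)/def2-SVP from the value at B3LYP-D3(BJ)/def2-TZVP.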